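The cyclopentyl member: `C1CCC([C@@H:4]2[CH:6]=[CH:8][S:5]2)C1>>C1CCC(/[CH:4]=[CH:6]/[CH:8]=[S:5])C1`. The 4-fluorophenyl member: `Fc1ccc([C@H:4]2[CH:6]=[CH:8][S:5]2)cc1>>Fc1ccc(/[CH:4]=[CH:6]/[CH:8]=[S:5])cc1`.

The pair shown is made of two reactions of a single class: each time, from left to right as drawn, a four-electron ring opening of a 2H-thiete.

Single change between the two structures: the group on C4, cyclopentyl in the cyclopentyl member, 4-fluorophenyl in the 4-fluorophenyl member. Left-hand side of each reaction: a four-membered ring of one sulfur atom and three carbon atoms, holding one carbon-carbon double bond. Round the ring the atoms read C4, C6, C8, S5, with S5 bonded to C4 as well. Right-hand side of each reaction: an open chain of those four atoms in that sequence, with C4 at one end and S5 at the other. S5 is bonded to C8 alone there. For both members, S5-C4 breaks, and it is the one bond lost. S5-C8 rises to a double bond, C6-C4 rises to a double bond, and C8-C6 drops to a single bond. The changed group sits directly on C4, an atom whose bonds change, on both sides of both reactions. On the left, C4 is the ring carbon bonded to S5. On the right, C4 is the chain end double-bonded to C6, and the group stands on that end.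

A difference of 1.0 kcal/mol or less is too close to call; above that, the lower reaction energy is the more negative or less positive one; right-hand side less left-hand side, taken between the reactant and the product, each at its lowest located minimum: that is either member's reaction energy; only the level changes; the reaction energies stay electronic and in the gas phase; structures are not part of the comparison: reactants and products are those optimised at B3LYP-D3(BJ)/def2-SVP for both levels.

The reaction energies at B3LYP-D3(BJ)/def2-SVP are -9.2 kcal/mol (the cyclopentyl member) and -14.7 kcal/mol (the 4-fluorophenyl member), so that the 4-fluorophenyl member lies 5.5 kcal/mol lower.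

At ωB97M-V/def2-TZVP the cyclopentyl member shows a reaction energy of -3.8 kcal/mol, the 4-fluorophenyl member one of -7.1 kcal/mol: a difference of 3.3 kcal/mol, and the 4-fluorophenyl member lies lower.

The difference, the 4-fluorophenyl member's reaction energy less the cyclopentyl member's, is itself a reaction energy: that of a formal exchange, the 4-fluorophenyl member's reaction run forwards and the cyclopentyl member's run backwards.

As the level changes, the cyclopentyl member's reaction energy shifts by +5.4 kcal/mol, the 4-fluorophenyl member's by +7.6 kcal/mol; with its sign, the difference is -5.5 kcal/mol before and -3.3 kcal/mol after the change, 2.2 kcal/mol apart.

Within the class (120 counted pairs from 97 reactions), the median shift of a reaction energy is 6.0 kcal/mol in size, the median change of a difference 1.1 kcal/mol; eight in ten differences change by 1.8 kcal/mol or less; ranking is possible at B3LYP-D3(BJ)/def2-SVP for 87 pairs: at ωB97M-V/def2-TZVP the ranking comes out the same in 77, opposite in none, too close to call in 10; the pairs counted for the class include this pair.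

Given a further pair from this class, carry the difference at B3LYP-D3(BJ)/def2-SVP over unchanged; eight times out of ten the difference at ωB97M-V/def2-TZVP lies within 1.8 kcal/mol of that; the lower member stays the lower in 77 of 87 pairs that can be ranked; a difference changes by 1.1 kcal/mol in the median, a reaction energy on its own shifts by 6.0 kcal/mol: at least twice as much; the accuracy of either level is not what these counts test.

Held against that rule, this pair's difference changes by 2.2 kcal/mol, outside the rule's 1.8 kcal/mol; and the 4-fluorophenyl member keeps the lower reaction energy from B3LYP-D3(BJ)/def2-SVP to ωB97M-V/def2-TZVP.

How often such an estimate holds was counted on some computed cases of the class; for further cases it may hold less often.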